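Study notes on one step, as drawn: `CCS[C@@:1](C)([N@@H+:10](Cc1ccc(C(=O)NO)cc1)Cc1nnnn1C1CCCCC1)[O-:8].c1[nH:4][c:7](=[O:5])ccc1>>c1(nnnn1C1CCCCC1)C[N:10]([C@:1]([OH:8])(C)SCC)Cc1ccc(cc1)C(=O)NO.[n:4]1cccc[c:7]1[OH:5]`.

The forecaster pictured the pyridone as a shuttle with two hands: N4 should give H4 to O8 while O5 should take H10 from N10. The change drawn is a proton relay via 2-pyridone which converts a zwitterionic tetrahedral adduct into the neutral one.

Reading the drawing myself: in the substrate C1 carries O8, N10, a sulfur and a methyl group. O8 bears a formal negative charge, and N10 bears a formal positive one and holds H10. In the pyridone H4 sits on N4 and O5 is double-bonded to C7. O8-H4 and H10-O5 form. N10-H10 and N4-H4 break. In the products O8 bears the former H4, O5 bears the former H10, and N10 has lost its charge.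

The forecaster reasoned that the charges on O8 and N10 should be very unfavourable. The forecaster expected their neutralisation to release much energy. The forecaster assumed that the reactants should hold the heavy atoms close together, and it judged that they should need little reorganisation. The forecaster inferred its barrier from these two points.

For the geometry the forecaster argued that O8 should be by far the strongest base present. It expected the nitrogen-hydrogen bond of the pyridone to be fairly acidic, so H4 should move first. The forecaster guessed that H4 should sit largely on O8 at the saddle. The forecaster expected O5 to gain basicity once H4 left. It thought H10 should be partway across at the transition state, closer to N10 or near the centre.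

On to the calculation. OrbMol v2 (a neural network potential) produced structures and energies. Energies are gas-phase electronic energy, measured from the path's first minimum, if nothing else is said; at the reactant end the molecules form one complex.

The step comes with a -5.1 kcal/mol reaction energy from start to end of the path, with the products still together as one complex. For the forward direction the computation finds a barrier of 5.0 kcal/mol. The blind forecast of 3.0 kcal/mol for the barrier proved 2.0 kcal/mol too low. The path was followed from a single starting conformer.

Now the bonds at the saddle point. GFN2-xTB gave the bond orders, of Wiberg's kind. Around C1 and in the pyridone ring the saddle point shows a bond order of 1.15 for C1-O8 at the saddle point, a bond order of 0.84 for N10-C1 and a bond order of 1.35 for O5-C7.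

H4 comes next, with a bond order of 0.39 for N4-H4 and a bond order of 0.48 for O8-H4. For the bond to N4 the reactant shows N4-H4 of length 1.04 Å in the path's first minimum, and the saddle point shows an N4-H4 distance of 1.33 Å at the saddle point. On the oxygen side the product shows O8-H4 of length 1.00 Å at the path's product end, and the saddle point has O8-H4 measuring 1.17 Å at the transition state. The forecast of 1.10 Å for O8-H4 ended up 0.07 Å too short.

H10 is the other proton, with a bond order of 0.63 for N10-H10 and a bond order of 0.24 for H10-O5. The reactant shows N10-H10 measuring 1.05 Å at the reactant end of the path, against an N10-H10 distance of 1.13 Å at the saddle at the saddle point. N4-H4 at the saddle, 1.33 Å, is longer than N10-H10, 1.13 Å. On the O5 side the product has H10-O5 measuring 0.99 Å in the path's last minimum, and the saddle point has H10-O5 measuring 1.41 Å in the transition state. The guess of 1.35 Å for H10-O5 lay 0.06 Å too short. The potential imitates ωB97M-V with def2-TZVPD. The energy of the saddle point was lowered by three tenths of a kcal/mol, a shift fitted to DFT on like steps.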